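The labelled scheme `[CH:5]#[N+:6][CH2-:4].CC(C)/[CH:8]=[CH:9]/[N+](=O)[O-]>>CC(C)[C@H:8]1[CH2:4][N:6]=[CH:5][C@@H:9]1[N+](=O)[O-]` shows what sits at each reacting atom. On the alkene `CC(C)/[CH:8]=[CH:9]/[N+](=O)[O-]`, C8 carries an isopropyl group and one hydrogen, C9 carries a nitro group and one hydrogen, and these two groups are drawn trans across the double bond. The other molecule, `[CH:5]#[N+:6][CH2-:4]`, has no group beyond hydrogen on either carbon end: C4 is a methylene end with a formal negative charge, C5 bears one hydrogen, and N6, between them, bears a formal positive charge and no substituent. The step drawn here, read from left to right, is a 1,3-dipolar cycloaddition of a nitrile ylide to an alkene.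

The three atoms C4, N6 and C5 form a chain with a carbon at each end, and the alkene offers the two carbons C8 and C9. The labels of the product `CC(C)[C@H:8]1[CH2:4][N:6]=[CH:5][C@@H:9]1[N+](=O)[O-]` tell which end meets which carbon. The methylene end C4 is joined to C8, the carbon with the isopropyl group, and C5 is joined to C9, the carbon with the nitro group. C4-C8 is therefore a new bond, and C5-C9 is a new bond as well. Two bonds form, no bond breaks, and no atom is lost. C9-C8, double in the alkene, drops to a single bond. The carbon-nitrogen triple bond of the starting molecule appears as a carbon-nitrogen double bond in the product, and the formal charges on C4 and N6 are gone. The nitro group keeps its own drawn charges and stays on C9.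

The product holds a five-membered ring that runs through C4, N6, C5, C9 and C8. In that ring, C9 with its nitro group stands next to C5, the carbon of the double bond to N6, while C8 with its isopropyl group stands next to the methylene carbon C4. C8 and C9 are both stereocentres in the product, each with one hydrogen, and their configurations are specified in the drawing.

A bond's progress is the share made of its change in Wiberg bond order from end to end of the path; the energies, electronic, in the gas phase, at B3LYP-D3(BJ)/def2-SVP, count from the complex of the two partners. The barrier comes to 6.5 kcal/mol, the reaction energy to -61.8 kcal/mol. The saddle point in numbers: C5-C9 2.48 Å (bond order 0.19) and C4-C8 2.37 Å (bond order 0.27). There the two forming bonds have come 23% of their way on the mean; in its class, 166 steps computed alike, the median is 23% and eight of ten lie between 17% and 27%: this step lies inside that span. Of these steps the half with a reaction energy of -61.9 kcal/mol or under has its saddle points at a median of 22%, the other half at 24%: in this class the bonds have come less far at the saddle points of the more downhill steps; this step is of the less downhill half. Three classes computed alike, in the order of their median reaction energies, each with that median and with the median of how far the bonds have come at its saddle points: this step's own class, 166 steps: -61.9 kcal/mol, 23%; 53 steps of the kind a [2+2] cycloaddition of a ketene with an alkene to a cyclobutanone: -28.4 kcal/mol, 41%; 49 steps of the kind a loss of carbon monoxide from a pyrrole-2,3-dione to an imidoylketene: +39.7 kcal/mol, 75%. For steps of this kind the more reliable ωB97M-V/def2-TZVP puts the reaction energy about 8 kcal/mol lower than B3LYP-D3(BJ)/def2-SVP does, which would make it about -70 kcal/mol for this step. At ωB97M-V/def2-TZVP the median reaction energy for this step's class would be about -70 kcal/mol in place of -61.9 kcal/mol. At ωB97M-V/def2-TZVP the median reaction energy for the loss of carbon monoxide from a pyrrole-2,3-dione to an imidoylketene would be about +31 kcal/mol in place of +39.7 kcal/mol.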